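I start with what is drawn. The azide is `Clc1ccc([N:7]=[N+:8]=[N-:1])cc1`. N7 carries the chlorophenyl ring. N8 sits in the middle of the nitrogen chain. N1 is the terminal nitrogen and carries no group. The alkene is `CO[C:4](C)=[CH2:5]`. C4 carries a methoxy group and a methyl group. C5 is a plain methylene end.

Two ends meet two ends. There are two ways to join them, and I write out both. One branch is `Clc1ccc([N:7]=[N+:8]=[N-:1])cc1.CO[C:4](C)=[CH2:5]>>CO[C@:4]1(C)[N:7](c2ccc(Cl)cc2)[N:8]=[N:1][CH2:5]1`. Here N7-C4 forms and N1-C5 forms. The substituted carbon lands on the substituted nitrogen. The other branch is `Clc1ccc([N:7]=[N+:8]=[N-:1])cc1.CO[C:4](C)=[CH2:5]>>CO[C@:4]1(C)[N:1]=[N:8][N:7](c2ccc(Cl)cc2)[CH2:5]1`. Here N7-C5 forms and N1-C4 forms. The substituted carbon lands on the terminal nitrogen. Each product is a ring of five atoms, three nitrogens and two carbons. On each branch C4-C5 drops to a single bond, and so does N7-N8. The new bonds are the same in kind. Only the pairing differs. That is the fork, and I hold on to it.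

What would one expect from the structures alone? The forecaster reasoned that the methoxy group would push electron density onto C5. The forecaster reasoned that the main orbital flow would run from the filled orbital of the alkene into the empty orbital of the azide. The forecaster assumed that this empty orbital would have its largest coefficient on N1. C5 should then pair with N1, and N7 should then pair with C4. The forecaster thought that the reversed pairing would be a mismatch of charge and orbitals. The forecaster expected that the substituted carbon at substituted nitrogen path would have the lower barrier. The forecaster guessed a size for the gap between the two barriers.

What follows is electronic energy at ωB97M-V/def2-TZVP on geometries from B3LYP-D3(BJ)/def2-SVP in the gas phase, with each barrier counted from the separated molecules, wherever nothing else is named. The blind forecast that the substituted carbon at substituted nitrogen path would have the lower barrier holds: the barrier in electronic energy above the separated molecules at ωB97M-V/def2-TZVP//B3LYP-D3(BJ)/def2-SVP in the gas phase on the substituted carbon at substituted nitrogen path, 19.5 kcal/mol, is lower than that on the substituted carbon at terminal nitrogen path, 26.8 kcal/mol. On the size of the gap, the blind forecast of 5.0 kcal/mol for the gap by which the substituted carbon at substituted nitrogen path would lie below the other, both barriers taken in electronic energy above the separated molecules at ωB97M-V/def2-TZVP//B3LYP-D3(BJ)/def2-SVP in the gas phase, came out 2.3 kcal/mol too small. I write the gap down plainly: the barrier in electronic energy above the separated molecules at ωB97M-V/def2-TZVP//B3LYP-D3(BJ)/def2-SVP in the gas phase of the substituted carbon at terminal nitrogen path lies 7.3 kcal/mol above that of the substituted carbon at substituted nitrogen path. The substituted carbon at substituted nitrogen path is favoured over the substituted carbon at terminal nitrogen path, of the paths computed.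

Now I go to the saddle points, one at a time. By bond order is meant the Wiberg bond order in the IAO basis, at B3LYP-D3(BJ)/def2-SVP. I take the substituted nitrogen branch. Its saddle point has N7-C4 at 2.31 Å and N1-C5 at 2.04 Å at the transition state of the substituted carbon at substituted nitrogen path. N1-C5 is further along than N7-C4 at the transition state of the substituted carbon at substituted nitrogen path. On this branch, the two forming bonds have made 33% of their change in bond order on average at the transition state of the substituted carbon at substituted nitrogen path.

I turn to the terminal nitrogen branch. Its saddle point has N7-C5 at 2.14 Å and N1-C4 at 2.18 Å at the transition state of the substituted carbon at terminal nitrogen path. On this branch, the two forming bonds have made 34% of their change in bond order on average.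

I set the two side by side. How far along are they? The mean share of their change in bond order that the two forming bonds have made at the transition state of the substituted carbon at substituted nitrogen path, 33%, and that at the transition state of the substituted carbon at terminal nitrogen path, 34%, are about the same. The transition state is early in both paths. How evenly do the two new bonds share the work? The synchronicity at the transition state of the substituted carbon at substituted nitrogen path, 0.69, is smaller than that at the transition state of the substituted carbon at terminal nitrogen path, 0.99.

I still owe the products. The reaction energy in electronic energy between the separate, relaxed molecules of the two sides at ωB97M-V/def2-TZVP//B3LYP-D3(BJ)/def2-SVP in the gas phase on the substituted carbon at substituted nitrogen path, -30.4 kcal/mol, is lower than that on the substituted carbon at terminal nitrogen path, -28.7 kcal/mol.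

One more pair of barriers remains, from the method that made the geometries. The barrier in electronic energy above the separated molecules at B3LYP-D3(BJ)/def2-SVP in the gas phase on the substituted carbon at terminal nitrogen path, 19.9 kcal/mol, is higher than that on the substituted carbon at substituted nitrogen path, 12.0 kcal/mol.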